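`CC(=O)/[CH:5]=[N+:3](/C)[O-:1].COC(=O)[CH:2]=[CH2:7]`

Five atoms carry all the change here: O1, N3 and C5 of `CC(=O)/[CH:5]=[N+:3](/C)[O-:1]`, and C2 and C7 of the acrylate `COC(=O)[CH:2]=[CH2:7]`. At the saddle point these reacting atoms form a ring of five, in the exo arrangement. C5 bears the acetyl group and N3 a methyl group; C2 bears the ester group and C7 is the methylene end. Two bonds form: C5-C7 is a new bond, and O1-C2 is a new bond. C5-N3 drops to a single bond, and so does C7-C2. What comes out is `COC(=O)[C@H:2]1[O:1][N:3](C)[C@@H:5](C(C)=O)[CH2:7]1`, a saturated ring with the ester group next to the ring oxygen and the acetyl group next to the ring nitrogen.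

For anyone planning around a computed barrier, the practical question is how high this climb is, and how the answer depends on the level named beside it. The saddle point and the minima on both sides were optimised at B3LYP-D3(BJ)/def2-SVP, and every other level is a single point on those geometries. A word on conventions: what follows is electronic energy at B3LYP-D3(BJ)/def2-SVP in the gas phase wherever nothing else is named, with each barrier counted from the separated molecules.

What does leaving the geometry's own level do to the barrier? Taking the levels one by one, in electronic energy in the gas phase, the change from B3LYP-D3(BJ)/def2-SVP to M06-2X/6-311+G(d,p)//B3LYP-D3(BJ)/def2-SVP raises the barrier, counted from the separated molecules, by 4.2 kcal/mol. With the next choice, in electronic energy in the gas phase, the change from B3LYP-D3(BJ)/def2-SVP to ωB97X-D/def2-SVP//B3LYP-D3(BJ)/def2-SVP raises the barrier, counted from the separated molecules, by 2.0 kcal/mol. Going on through the basis sets, in electronic energy in the gas phase, the change from B3LYP-D3(BJ)/def2-SVP to ωB97X-D/6-311+G(d,p)//B3LYP-D3(BJ)/def2-SVP raises the barrier, counted from the separated molecules, by 5.2 kcal/mol. Finally, in electronic energy in the gas phase, the change from B3LYP-D3(BJ)/def2-SVP to ωB97X-D/def2-TZVP//B3LYP-D3(BJ)/def2-SVP raises the barrier, counted from the separated molecules, by 7.3 kcal/mol.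

Now the heights themselves. The optimisation level itself yields a barrier of 4.4 kcal/mol in electronic energy above the separated molecules at B3LYP-D3(BJ)/def2-SVP in the gas phase. The single points come in the same order of levels, beginning with a barrier of 8.6 kcal/mol in electronic energy above the separated molecules at M06-2X/6-311+G(d,p)//B3LYP-D3(BJ)/def2-SVP in the gas phase. Next stands a barrier of 6.4 kcal/mol in electronic energy above the separated molecules at ωB97X-D/def2-SVP//B3LYP-D3(BJ)/def2-SVP in the gas phase. Then the calculation finds a barrier of 9.6 kcal/mol in electronic energy above the separated molecules at ωB97X-D/6-311+G(d,p)//B3LYP-D3(BJ)/def2-SVP in the gas phase. The list of barriers closes with a barrier of 11.7 kcal/mol in electronic energy above the separated molecules at ωB97X-D/def2-TZVP//B3LYP-D3(BJ)/def2-SVP in the gas phase.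

And what does closing the ring give back? The computed answer starts with a reaction energy in electronic energy between the separate, relaxed molecules of the two sides at B3LYP-D3(BJ)/def2-SVP in the gas phase that comes to -26.0 kcal/mol. The single points then supply a reaction energy in electronic energy between the separate, relaxed molecules of the two sides at M06-2X/6-311+G(d,p)//B3LYP-D3(BJ)/def2-SVP in the gas phase that comes to -32.0 kcal/mol. After it comes a reaction energy in electronic energy between the separate, relaxed molecules of the two sides at ωB97X-D/def2-SVP//B3LYP-D3(BJ)/def2-SVP in the gas phase that comes to -33.8 kcal/mol. There is also a reaction energy in electronic energy between the separate, relaxed molecules of the two sides at ωB97X-D/6-311+G(d,p)//B3LYP-D3(BJ)/def2-SVP in the gas phase that comes to -28.7 kcal/mol. The remaining entry is a reaction energy in electronic energy between the separate, relaxed molecules of the two sides at ωB97X-D/def2-TZVP//B3LYP-D3(BJ)/def2-SVP in the gas phase that comes to -27.0 kcal/mol.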